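Begin with what sits on the atoms that react, and here is the reaction as drawn: `O=[N+]([O-])c1cccc([C@@H:7]2[CH:6]=[CH:5][CH2:3]2)c1>>O=[N+]([O-])c1cccc(/[CH:7]=[CH:6]/[CH:5]=[CH2:3])c1`. As drawn, from left to right, this step is an electrocyclic ring opening of a cyclobutene.

What do you see on the four-membered ring? The reactant carries one substituent, a benzene ring that bears a nitro group. Where is it attached? At C7, a saturated ring carbon that also bears one hydrogen and is a stereocentre as drawn. The nitro group stands meta to that attachment, on the benzene ring, and sits on none of the atoms that react. What is on the other saturated ring carbon? C3 is a methylene, with two hydrogens and no substituent. Between these two lie the alkene carbons C6 and C5, each with one hydrogen; C6 is bonded to C7, and C5 to C3.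

Now, which bonds change? The ring bond between the two saturated carbons, C7-C3, breaks. C7-C6 rises to a double bond. C5-C3 rises to a double bond. C6-C5 drops to a single bond. Does any bond form between atoms that were apart? None does, and the nitrophenyl group stays on C7, with its own bonds untouched.

What is new in the product? An open chain with two double bonds stands where the ring was. C7 keeps its aryl group and its hydrogen, the aryl group lies trans to C5 across the new double bond as drawn, the stereocentre is gone, and C3 is now a terminal methylene.

Barriers from the reactant at its lowest located minimum, in electronic energy, in the gas phase, on geometries optimised at B3LYP-D3(BJ)/def2-SVP. Between B3LYP/def2-SVP and B3LYP-D3(BJ)/def2-SVP this step's barrier moves by +0.2 kcal/mol: from 27.8 kcal/mol to 28.0 kcal/mol. In its class, 208 steps computed alike, the same change comes to -0.7 kcal/mol in the median and to between -1.0 kcal/mol and +0.1 kcal/mol in eight of ten: this step lies over the upper end of that span. The barrier at B3LYP/def2-SVP with the class's median added came within 0.8 kcal/mol of the barrier at B3LYP-D3(BJ)/def2-SVP in eight of ten or more of these steps: allow for as much on a next step of the class. Held against this step: the sum, 27.1 kcal/mol, lies 0.9 kcal/mol from the barrier at B3LYP-D3(BJ)/def2-SVP, 28.0 kcal/mol: outside the allowance.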